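`[CH3:8][OH:6].Clc1cccc(C[CH:4]=[O:7])c1>>[CH2:8]=[O:6].Clc1cccc(C[CH2:4][OH:7])c1`

`[CH3:8][OH:6].FC[CH:4]=[O:7]>>[CH2:8]=[O:6].FC[CH2:4][OH:7]`

The pair shown is made of two reactions of a single class: from left to right as drawn, an uncatalysed transfer of two hydrogens from an alcohol to a carbonyl group each time.

One group is swapped: the 3-chlorophenyl member carries a 3-chlorophenyl group where the fluoro member carries a fluorine atom. On the left-hand side of each reaction stand methanol, with H8 on its carbon C8 and H6 on its oxygen O6, and an aldehyde, with the carbonyl carbon C4 and the carbonyl oxygen O7. On the right-hand side stand formaldehyde, built from C8 and O6, and a primary alcohol, built on C4 and O7. The right-hand side has two bonds that the left-hand side lacks, H8-C4 and H6-O7. Two bonds of the left-hand side are gone, H8-C8 and O6-H6. C8-O6 rises to a double bond, and C4-O7 drops to a single bond. The swapped group stands on none of the atoms whose bonds change. On the left-hand side of both members it hangs on the methylene carbon joined to the aldehyde carbon C4, and on the right-hand side it has the same place, on the methylene carbon joined to the alcohol carbon C4. The molecule that holds C8 and O6 carries it on neither side.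

Reactants and products keep the structures optimised at B3LYP-D3(BJ)/def2-SVP, at whichever level their energy is computed; one definition serves both members: right-hand side less left-hand side, taken between the separate, relaxed molecules of the two sides; two reaction energies within 1.0 kcal/mol of each other are too close to call; otherwise the more negative one is named as the lower; neither the kind of energy nor the medium changes: each number is an electronic reaction energy in the gas phase.

At B3LYP-D3(BJ)/def2-SVP the 3-chlorophenyl member shows a reaction energy of 2.5 kcal/mol, the fluoro member one of 0.1 kcal/mol, so that the fluoro member lies 2.4 kcal/mol lower.

The 3-chlorophenyl member has a reaction energy of 3.9 kcal/mol at B3LYP-D3(BJ)/def2-TZVP, the fluoro member one of 1.1 kcal/mol; the difference comes to 2.8 kcal/mol, and the lower value belongs to the fluoro member.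

The difference, the fluoro member's reaction energy less the 3-chlorophenyl member's, is itself a reaction energy: that of a formal exchange, the fluoro member's reaction run forwards and the 3-chlorophenyl member's run backwards.

Between B3LYP-D3(BJ)/def2-SVP and B3LYP-D3(BJ)/def2-TZVP the shifts in reaction energy are +1.4 kcal/mol for the 3-chlorophenyl member, +1.0 kcal/mol for the fluoro member; with its sign, the difference is -2.4 kcal/mol before and -2.8 kcal/mol after the change, 0.4 kcal/mol apart.

For this class the count runs over 249 pairs, which draw on 225 reactions: the median sizes are 1.0 kcal/mol for the shift of a reaction energy and 0.4 kcal/mol for the change of a difference; in eight pairs out of ten the change stays at 0.8 kcal/mol or less; a lower member can be named at B3LYP-D3(BJ)/def2-SVP in 157 pairs: at B3LYP-D3(BJ)/def2-TZVP the same member is lower in 146, the other in none, and the call is too close in 11; this pair was itself counted.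

For a pair of the class that was not counted, the difference at B3LYP-D3(BJ)/def2-SVP is kept as the estimate at B3LYP-D3(BJ)/def2-TZVP, with 0.8 kcal/mol either way covering eight cases out of ten; the ranking is kept in 146 of 157 ranked pairs; one reaction energy alone shifts by 1.0 kcal/mol in the median, at least double the 0.4 kcal/mol of a difference; the 0.8 kcal/mol reflects how the differences scatter, not how accurate either level is.

Held against that rule, this pair's difference changes by 0.4 kcal/mol, within the rule's 0.8 kcal/mol; and the fluoro member keeps the lower reaction energy from B3LYP-D3(BJ)/def2-SVP to B3LYP-D3(BJ)/def2-TZVP.

How often such an estimate holds was counted on some computed cases of the class; for further cases it may hold less often.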